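`O=[c:2]1[o:8][n:1][c:7](-[c:5]2ccccn2)[o:9]1>>O=[C:2]=[O:8].c1cc[c:5]([N:1]=[C:7]=[O:9])nc1`

`O=[c:2]1[o:8][n:1][c:7](-[c:5]2c(F)c(F)c(F)c(F)c2F)[o:9]1>>O=[C:2]=[O:8].Fc1c(F)c(F)[c:5]([N:1]=[C:7]=[O:9])c(F)c1F`

The two reactions drawn here belong to one class: read from left to right, each is a loss of carbon dioxide from a dioxazolone to an isocyanate (the Lossen type).

In the 2-pyridyl member and the pentafluorophenyl member alike, the reactant is a dioxazolone, a five-membered ring of two carbon atoms, two oxygen atoms and one nitrogen atom. The ring runs C2, O8, N1, C7, O9 and back to C2, and C2 carries a carbonyl oxygen outside the ring. The reacting atoms and their changes are the same in both members. One new bond forms, C5-N1, and three bonds break: C5-C7, N1-O8 and C2-O9. C7-O9 rises to a double bond, and so does O8-C2. The one group that differs is the substituent on C7, joined to it through the group's ring carbon C5. The group therefore sits directly on the reacting atoms: C5 is itself one of them, bonded to C7 in the reactant and to N1 in the product. The 2-pyridyl group is a six-membered ring of five carbon atoms and one nitrogen atom; the pentafluorophenyl group is a six-membered ring of carbon atoms with fluorine on five of them. C5 stands next to the ring nitrogen in the 2-pyridyl member, and in the pentafluorophenyl member the two ring carbons next to C5 each bear fluorine. The products are carbon dioxide, built from C2, O8 and the carbonyl oxygen, and an isocyanate in which N1 stands between C5 and C7 and C7 carries O9.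

One set of geometries, from B3LYP-D3(BJ)/def2-SVP, serves both kinds of energy, and the harmonic frequencies come from there too; at 1.0 kcal/mol or less a gap counts as too close to call; the barriers are told at B3LYP-D3(BJ)/def2-SVP, in the gas phase, all of them; both members' barriers are counted from the reactant at its lowest located minimum; for the free energies every molecule counts as an ideal gas at 1 atm and 298.15 K. The 2-pyridyl member's barrier stands at 41.5 kcal/mol and the pentafluorophenyl member's at 37.5 kcal/mol in electronic energy; between the two lies a gap of 4.0 kcal/mol, the pentafluorophenyl member being the lower. In free energy one finds a barrier of 37.2 kcal/mol for the 2-pyridyl member and of 33.6 kcal/mol for the pentafluorophenyl member, a gap of 3.6 kcal/mol with the pentafluorophenyl member as the lower. From electronic energy to free energy the 2-pyridyl member's barrier moves by -4.3 kcal/mol and the pentafluorophenyl member's by -3.9 kcal/mol; with its sign, as the pentafluorophenyl member's barrier less the 2-pyridyl member's, the gap reads -4.0 kcal/mol and then -3.6 kcal/mol: a move of 0.4 kcal/mol. Over 269 counted pairs, made of 190 reactions of this class, a barrier's move has a median size of 4.3 kcal/mol, a gap's move one of 0.2 kcal/mol, and eight of ten gaps move by no more than 0.5 kcal/mol; counted over the 63 pairs whose gap is called in electronic energy: the same order in free energy in 36, the other order in none, too close to call in 27; this pair is among those counted. For a further pair of this class, the gap in electronic energy stands for the gap in free energy, give or take 0.5 kcal/mol in eight cases of ten; against a gap's 0.2 kcal/mol, a barrier's own median move is 4.3 kcal/mol: twice as much or more; these numbers leave aside how near the harmonic treatment comes to the truth. This pair's own move of the gap, 0.4 kcal/mol, lies within the 0.5 kcal/mol of eight in ten; the pair's order holds: the pentafluorophenyl member has the lower barrier in electronic energy and in free energy.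

How often such an estimate holds was counted on some computed cases of the class; for further cases it may hold less often.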